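As drawn, the reactant `Cl/[CH:9]=[CH:5]\[CH2:7][O:1][CH:3]=[CH2:8]` is a chain of six reacting atoms with an ether oxygen inside it. O1 carries a vinyl group on one side, made of C3 and the terminal methylene C8, and on the other side the methylene C7, which leads on to the alkene carbons C5 and C9. The single substituent on this chain is a chlorine atom on C9, cis to C7 across the double bond. The product `Cl[C@H:9]([CH2:8][CH:3]=[O:1])[CH:5]=[CH2:7]` is an aldehyde in which C9 bears the chlorine, a vinyl group and the carbon chain that ends in the carbonyl group. Going from one drawing to the other, C8-C9 forms and O1-C7 breaks. C3-O1 rises to a double bond and C7-C5 rises to a double bond, while C8-C3 drops to a single bond and C5-C9 drops to a single bond. In the transition state the reacting atoms form a ring of six atoms, a chair.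

From the structures alone, the forecaster expected a single saddle with no intermediate. The forecaster reasoned that the gain of a carbonyl group should pull the reaction toward the product, so that the saddle should not be pushed toward the product end. The forecaster argued that a halogen with lone pairs on C9 would support positive character developing there, and that the polarised ether bond would therefore give way ahead of the making of the carbon-carbon bond. For the height of the climb, the forecaster thought that the cis chlorine would have to take a pseudo-axial site in the chair, and it expected a further inductive penalty at the allyl terminus.

Two conventions are needed for what comes next. For the energies, barriers are counted from the minimum at the reactant end of the path; unless something else is named they are given in electronic energy, in the gas phase, at B3LYP-D3(BJ)/def2-SVP. For the bonds, bond orders are Wiberg bond orders in the IAO basis.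

The place to begin is the start of the stretch, with an eye on the distance between the two carbon termini and on the ether bond: at 2% of the stretch of the path in which the bonds change the electronic energy at B3LYP-D3(BJ)/def2-SVP in the gas phase is 13.9 kcal/mol above the minimum at the reactant end of the path, with C8-C9 at 2.71 Å (bond order 0.04), O1-C7 at 1.49 Å (0.87). The top of the profile comes next, and the calculation finds a barrier of 28.9 kcal/mol in electronic energy above the minimum at the reactant end of the path at B3LYP-D3(BJ)/def2-SVP in the gas phase. On the same geometries, the second method yields a barrier of 34.1 kcal/mol in electronic energy above the minimum at the reactant end of the path at ωB97M-V/def2-TZVP//B3LYP-D3(BJ)/def2-SVP in the gas phase. On the height, the blind forecast of 28.0 kcal/mol for the barrier in electronic energy above the minimum at the reactant end of the path at B3LYP-D3(BJ)/def2-SVP in the gas phase came out 0.9 kcal/mol too low, which counts as a hit. Where on the path does this maximum stand? The transition state lies at 40% of the stretch of the path in which the bonds change. As to its position, the blind forecast that the transition state would be central holds: judged by how far the bond changes have come, the transition state is central.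

How the two sigma bonds share the path is the remaining question about the saddle region. At the transition state, C8-C9 is less advanced than O1-C7. Followed over the whole stretch, O1-C7 reaches half of its change at 37% of the stretch of the path in which the bonds change, and C8-C9 reaches half of its change at 55% of that stretch. Concerning the sequence, the blind forecast that O1-C7 would change before C8-C9 along the path has the numbers leaning in its favour: they put O1-C7 ahead, though not by enough on every measure for a firm call. The forecast that the path would run in one stage holds: the path has a single stage.

What remains is the product end, where the same two distances are worth reading once again: at 98% of the stretch of the path in which the bonds change the electronic energy at B3LYP-D3(BJ)/def2-SVP in the gas phase is 2.4 kcal/mol below the minimum at the reactant end of the path, with C8-C9 at 1.64 Å (bond order 0.92), O1-C7 at 2.41 Å (0.04).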